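Which groups sit on or next to the reacting atoms of `Cl[C:2]#[N+:7][O-:3].O=C1C=C(Cl)C(=O)[CH:4]=[CH:6]1>>O=C1C=C(Cl)C(=O)[C@H:4]2[O:3][N:7]=[C:2](Cl)[C@@H:6]12`? A chlorine atom sits on C2, and N7 stands between C2 and O3. C4 and C6 each carry one hydrogen, and each is bonded to a carbonyl carbon of the ring.

As drawn, from left to right, this step is a 1,3-dipolar cycloaddition of a nitrile oxide to an alkene.

What are the two molecules on the left? One is a nitrile oxide bearing chlorine: a chain of C2, N7 and O3, with a triple bond between C2 and N7, a formal positive charge on N7 and a formal negative charge on O3. The other is a six-membered ring with two ketone groups facing each other across it and two ring double bonds. C4 and C6 share one of these double bonds, and a second chlorine sits on a carbon of the other. That carbon is bonded to the carbonyl carbon next to C4.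

Which bonds differ on the right? Two bonds form and none breaks as drawn: C2-C6 is a new bond, and O3-C4 is a new bond. C4-C6 drops to a single bond, and C2-N7 drops to a double bond.

What is the product? It is one neutral bicyclic molecule, in which a five-membered ring of C4, O3, N7, C2 and C6 is fused to the six-membered ring. C4 and C6 are drawn as stereocentres.

Each reaction energy is taken between the separate, relaxed molecules of the two sides; the comparison is of electronic energies in the gas phase; one set of geometries, optimised at B3LYP-D3(BJ)/def2-SVP, serves both levels. For this step the calculation gives a reaction energy of -42.4 kcal/mol at B3LYP-D3(BJ)/def2-SVP and of -38.7 kcal/mol at B3LYP-D3(BJ)/def2-TZVP, a shift of +3.7 kcal/mol. Within the class, over 1,539 counted steps, the shift has its median at +4.4 kcal/mol; +3.3 kcal/mol to +5.6 kcal/mol holds eight of ten; this step is among those counted and lies inside that span. For a further step of this class, the reaction energy at B3LYP-D3(BJ)/def2-TZVP is estimated as the one at B3LYP-D3(BJ)/def2-SVP plus 4.4 kcal/mol, with a margin of 1.2 kcal/mol, that span's farthest reach from its median; it is the shift's spread that the margin measures: how near either level comes to the true value is another matter. Applied to this step, the rule turns -42.4 kcal/mol into -38.0 kcal/mol (plus 4.4 kcal/mol); the calculation at B3LYP-D3(BJ)/def2-TZVP has -38.7 kcal/mol; the difference, 0.7 kcal/mol, is inside the margin. With the geometries unchanged, a better level, ωB97M-V/def2-TZVP, gives this step a reaction energy of -50.3 kcal/mol.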